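`C[C:2](=O)[O:7]/[CH:8]=[CH:4]\[CH:1]=[N:3]\c1cc(F)cc(F)c1>>C[C:2](=O)[N:3](c1cc(F)cc(F)c1)/[CH:1]=[CH:4]\[CH:8]=[O:7]`

`C[C:2](=O)[O:7]/[CH:8]=[CH:4]\[CH:1]=[N:3]\c1cccc(Cl)c1>>C[C:2](=O)[N:3](c1cccc(Cl)c1)/[CH:1]=[CH:4]\[CH:8]=[O:7]`

The two reactions shown share their class: either one, taken from left to right as drawn, is a 1,5-shift of an acyl group from oxygen to nitrogen.

Both reactions share one backbone: the chain N3, C1, C4, C8, O7, and an acetyl group with its carbonyl carbon C2. On the left-hand side, in the 3,5-difluorophenyl member and the 3-chlorophenyl member alike, I read an imine at the N3 end of the chain and an acetate ester at the O7 end, with the acetyl group on O7 and a carbon-carbon double bond between C8 and C4. On the right-hand side the acetyl group is on N3, now an amide nitrogen, and the O7 end is an aldehyde. The new bond is N3-C2; O7-C2 is lost. C1-C4 rises to a double bond and C8-O7 rises to a double bond. N3-C1 drops to a single bond and C4-C8 drops to a single bond. The one group that differs between the members is the aryl ring on N3: 3,5-difluorophenyl in one, 3-chlorophenyl in the other. On both sides of both reactions this ring is bonded directly to N3, an atom whose bonds change. The halogen atoms stand on the ring, meta to the carbon bonded to N3, further off from the atoms whose bonds change.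

Reactants and products keep the structures optimised at B3LYP-D3(BJ)/def2-SVP, where their harmonic frequencies are computed as well; a reaction energy is, for both members, the difference between the reactant and the product, each at its lowest located minimum, left-hand side subtracted from right-hand side; lower means more negative or less positive, and a lower member is named only where the two differ by more than 1.0 kcal/mol; neither the level nor the medium changes: each number is a reaction energy at B3LYP-D3(BJ)/def2-SVP in the gas phase; the conditions behind a free energy are an ideal gas at 1 atm for each molecule, and 298.15 K.

In electronic energy the 3,5-difluorophenyl member shows a reaction energy of -3.5 kcal/mol, the 3-chlorophenyl member one of -1.5 kcal/mol: a difference of 2.0 kcal/mol, and the 3,5-difluorophenyl member lies lower.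

In free energy the reaction energy of the 3,5-difluorophenyl member is -2.4 kcal/mol and that of the 3-chlorophenyl member -0.5 kcal/mol; the 3,5-difluorophenyl member's reaction energy is the lower of the two, by 1.9 kcal/mol.

On paper, the 3-chlorophenyl member's reaction forwards and the 3,5-difluorophenyl member's backwards add up to an exchange, whose energy is the 3-chlorophenyl member's reaction energy less the 3,5-difluorophenyl member's.

The 3,5-difluorophenyl member's reaction energy shifts by +1.1 kcal/mol between electronic energy and free energy; the 3-chlorophenyl member's shifts by +1.0 kcal/mol; that takes the difference from +2.0 kcal/mol to +1.9 kcal/mol: a change of 0.1 kcal/mol.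

For this class the count runs over 169 pairs, which draw on 148 reactions: 0.6 kcal/mol is the median size of a difference's change, 1.5 kcal/mol that of a reaction energy's shift; in eight pairs out of ten the change is 1.1 kcal/mol or less; a lower member is named in electronic energy in 108 pairs; in free energy that member stays lower in 98, gives way in none, and the call is too close in 10; this pair was itself counted for the class.

If a pair is a new one of this class, the difference in free energy can be put equal to the one in electronic energy, a rule that is off by 1.1 kcal/mol or less eight times out of ten; the ranking is kept in 98 of 108 ranked pairs; one reaction energy alone shifts by 1.5 kcal/mol in the median, at least double the 0.6 kcal/mol of a difference; what is measured is the change of the kind of energy, not the error of the harmonic treatment.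

This pair: a change of 0.1 kcal/mol in the difference, within the 1.1 kcal/mol that covers eight pairs in ten; in electronic energy as in free energy, the lower reaction energy belongs to the 3,5-difluorophenyl member.

How often such an estimate holds was counted on some computed cases of the class; for further cases it may hold less often.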